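The question: what barriers does the calculation give for the two orientations in which `CC(C)OC(=O)C=C=O` can add to `C#CC(F)(F)F`, and what sets their transition states apart?

Start with the structures. In `CC(C)O[C:7](=[O:1])[CH:6]=[C:2]=[O:10]`, C7 carries the isopropoxy group and the acyl oxygen O1, C6 bears one hydrogen and links C7 to the ketene carbon C2, and C2 is double-bonded to O10. In `FC(F)(F)[C:9]#[CH:5]`, the trifluoromethyl group sits on C9, which is triple-bonded to C5, and C5 bears the hydrogen. The chain from O1 through C7 and C6 to C2 offers its two ends to the alkyne.

Two paths branch from here. With the substituted carbon at the ketene carbon, the reaction runs `CC(C)O[C:7](=[O:1])[CH:6]=[C:2]=[O:10].FC(F)(F)[C:9]#[CH:5]>>CC(C)O[c:7]1[o:1][cH:5][c:9](C(F)(F)F)[c:2](=[O:10])[cH:6]1`. O1-C5 and C2-C9 are its new bonds. With the substituted carbon at the acyl oxygen, it runs `CC(C)O[C:7](=[O:1])[CH:6]=[C:2]=[O:10].FC(F)(F)[C:9]#[CH:5]>>CC(C)O[c:7]1[o:1][c:9](C(F)(F)F)[cH:5][c:2](=[O:10])[cH:6]1`. Here O1-C9 and C2-C5 are the new bonds. The products are `CC(C)O[c:7]1[cH:6][c:2](=[O:10])[c:9](C(F)(F)F)[cH:5][o:1]1` and `CC(C)O[c:7]1[cH:6][c:2](=[O:10])[cH:5][c:9](C(F)(F)F)[o:1]1`, each with a ring of six atoms. The carbon C9 stands next to C2 in the one and next to O1 in the other.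

The forecaster reasoned that C2 would be the electrophilic end of the chain. The forecaster thought that the trifluoromethyl group would pull electron density away from C9, and that the filled alkyne orbital would carry its coefficient on C5, a polarity that is probably mistaken, since this group usually makes C5 the electrophilic end of the alkyne. It reasoned that C2 should bond to C5 and O1 should close onto C9. It argued that C2 would be hemmed in by C6 and its ester group, and that O1 would stay open for the substituted carbon. The forecaster expected that the path with the substituted carbon at the acyl oxygen would have the lower barrier.

Energies are given in electronic energy at ωB97M-V/def2-TZVP//B3LYP-D3(BJ)/def2-SVP in the gas phase, unless something else is named, and a barrier is counted from the separated molecules. On the two barriers, the blind forecast that the substituted carbon at acyl oxygen path would have the lower barrier does not hold: the barrier in electronic energy above the separated molecules at ωB97M-V/def2-TZVP//B3LYP-D3(BJ)/def2-SVP in the gas phase on the substituted carbon at ketene carbon path, 24.6 kcal/mol, and that on the substituted carbon at acyl oxygen path, 25.0 kcal/mol, are about the same. Set side by side, the barrier in electronic energy above the separated molecules at ωB97M-V/def2-TZVP//B3LYP-D3(BJ)/def2-SVP in the gas phase of the substituted carbon at acyl oxygen path and that of the substituted carbon at ketene carbon path lie 0.4 kcal/mol apart, which counts as about the same. The substituted carbon at ketene carbon path and the substituted carbon at acyl oxygen path lie too close to name a winner.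

Now the transition states, where the bond orders are of Wiberg's kind, in the IAO basis and the charges are IAO charges, at B3LYP-D3(BJ)/def2-SVP. The transition state is early in both paths. On the new bonds, O1-C5 has covered 23% of the way to its product bond order at the transition state of the substituted carbon at ketene carbon path, and C2-C9 has covered 25% of the way to its product bond order. At the transition state of the substituted carbon at ketene carbon path, C2-C9 and O1-C5 are about equally far along. Across the fork, O1-C9 has covered 22% of the way to its product bond order at the transition state of the substituted carbon at acyl oxygen path, and C2-C5 has covered 27% of the way to its product bond order.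

Turning to the charges, the two paths are about the same in the charge on O1 and the charge on C2, all at the transition state. Of the alkyne carbons, the calculation shows C5 with a charge of 0.00 e at the transition state of the substituted carbon at ketene carbon path and C9 with a charge of -0.19 e. The same two carbons appear across the fork as C9 with a charge of 0.04 e at the transition state of the substituted carbon at acyl oxygen path and C5 with a charge of -0.24 e.

Past the transition states lie the two products, and the reaction energy in electronic energy between the separate, relaxed molecules of the two sides at ωB97M-V/def2-TZVP//B3LYP-D3(BJ)/def2-SVP in the gas phase on the substituted carbon at ketene carbon path, -47.8 kcal/mol, is lower than that on the substituted carbon at acyl oxygen path, -45.4 kcal/mol. The pair of barriers also stands at a second level of theory, where the barrier in electronic energy above the separated molecules at B3LYP-D3(BJ)/def2-SVP in the gas phase on the substituted carbon at ketene carbon path, 17.0 kcal/mol, and that on the substituted carbon at acyl oxygen path, 16.7 kcal/mol, are about the same.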